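The step as drawn is `CC(=O)c1ccc([C:1]#[N+:3][N-:6][CH:7]=[CH2:2])cc1>>CC(=O)c1ccc([C:1]2=[N:3][N:6]=[CH:7][CH2:2]2)cc1`. As drawn, from left to right, this step is a 1,5-electrocyclisation of an N-vinyl nitrile imine.

Begin with C1, which bears a benzene ring and no hydrogen. That ring carries an acetyl group at the position opposite C1. The benzene ring and the acetyl group are drawn the same on both sides of the arrow, and none of their atoms carries a label. C1 is joined by a triple bond to N3, which carries the formal plus charge. N3 is joined to N6, which carries the formal minus charge. Neither nitrogen bears a hydrogen or any group of its own. N6 is joined to C7, a carbon with one hydrogen, and C7 is joined by a double bond to C2, a terminal methylene carbon with two hydrogens. C7 and C2 make up the vinyl group on N6.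

The reactant is therefore one open chain of five labelled atoms, running C1, N3, N6, C7, C2, with the aryl group at one end and the methylene carbon at the other. The two formal charges cancel, so the molecule as a whole is neutral. No partner enters the step, and nothing leaves it.

Now read across the arrow. C1-C2 forms, a new carbon-carbon single bond that joins the two ends of the chain and closes a five-membered ring. C7-C2 drops to a single bond. N6-C7 rises to a double bond. C1-N3, drawn triple on the left, is drawn double on the right. The product carries no formal charges, C2 is a ring methylene with its two hydrogens, C7 bears its one hydrogen, and C1 bears the aryl group.

Counted from the reactant at its lowest located minimum; in this class one molecule passes through the saddle point; all at B3LYP-D3(BJ)/def2-SVP, geometries and harmonic frequencies too, as an ideal gas at 298.15 K and 1 atm. From electronic to Gibbs free energy a barrier adds three changes: zero-point energy, thermal enthalpy, and entropy times minus the temperature. A correction of +0.7 kcal/mol leads from 18.5 kcal/mol in electronic energy to 19.2 kcal/mol in free energy. The entropy term alone comes to +2.1 kcal/mol: a single molecule keeps its translation and nearly all its rotation on the way to the saddle point. Four in five of 99 counted reactions of the class show a correction from -0.1 kcal/mol to +1.2 kcal/mol, median +0.7 kcal/mol; here it lies inside that range. What to try on a further reaction of the class: add 0.7 kcal/mol, allow a margin of 0.8 kcal/mol; at least four cases in five stayed inside that. Here: 19.2 kcal/mol by the sum, 19.2 kcal/mol by the calculation: 0.0 kcal/mol apart, inside the margin.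

How often such an estimate holds was counted on some computed cases of the class; for further cases it may hold less often.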